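In `[CH2-:2][N+:5]#[C:3]CC` an ethyl group sits on C3, and N5 links C3 to the methylene carbon C2. In `C[C:7]#[C:1]Br` a methyl group sits on C7 and a bromine atom on C1. The step as drawn is `CC[C:3]#[N+:5][CH2-:2].C[C:7]#[C:1]Br>>CC[C:3]1=[N:5][CH2:2][C:7](C)=[C:1]1Br`.

The step drawn here, read from left to right, is a 1,3-dipolar cycloaddition of a nitrile ylide to an alkyne.

Where do the formal charges stand? In the nitrile ylide N5 carries a plus charge and C2 a minus charge. The alkyne carries no formal charge.

What else sits at the atoms that react? C2 bears two hydrogens. C3 bears the ethyl group and no hydrogen. C7 and C1 bear no hydrogen either: each has one substituent, the methyl group on C7 and the bromine atom on C1.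

Which atoms meet? Two bonds form, and each joins a carbon of the ylide to a carbon of the alkyne. C3-C1 forms between the carbon with the ethyl group and the carbon with the bromine atom. C2-C7 forms between the methylene carbon and the carbon with the methyl group.

What happens to the multiple bonds? C1-C7 is a triple bond in the alkyne and a double bond in the product. The carbon-nitrogen triple bond of the ylide is a double bond in the product. No bond breaks as drawn.

What is new in the product? It holds a five-membered ring with one nitrogen atom, three ring atoms coming from the ylide and two from the alkyne. C1 now bears the bromine atom and a bond to C3, and C2 now stands between N5 and C7 with no formal charge.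

Barriers from the separated molecules, in electronic energy, in the gas phase, on geometries optimised at B3LYP-D3(BJ)/def2-SVP. The barrier of this step: 12.2 kcal/mol at B3LYP/def2-SVP; 5.8 kcal/mol at B3LYP-D3(BJ)/def2-SVP; the move, -6.4 kcal/mol. For that change the class's median is -6.4 kcal/mol over 50 steps computed alike; eight of ten lie between -11.5 kcal/mol and -5.5 kcal/mol; this step lies inside that span. What to allow for on a next step of this class computed alike: 5.1 kcal/mol around the barrier at B3LYP/def2-SVP with the class's median added, as in eight of ten or more of these steps. For this step the sum is 5.8 kcal/mol and the barrier at B3LYP-D3(BJ)/def2-SVP 5.8 kcal/mol: 0.0 kcal/mol apart, within the allowance; without the median added the miss is 6.4 kcal/mol; this step is one of the 50 steps counted.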